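`[CH:7]#[N+:1][CH2-:6].FC(F)[C:9]#[CH:4]`

Two bonds have to be made in this step, C7-C4 and C6-C9, and no bond is drawn as breaking: `[CH:7]#[N+:1][CH2-:6].FC(F)[C:9]#[CH:4]>>FC(F)[C:9]1=[CH:4][CH:7]=[N:1][CH2:6]1`. The step drawn here, read from left to right, is a 1,3-dipolar cycloaddition of a nitrile ylide to an alkyne.

One partner, `[CH:7]#[N+:1][CH2-:6]`, is a chain of three heavy atoms. C7 carries one hydrogen and is joined to N1 by a triple bond; N1 bears the formal positive charge and is joined by a single bond to C6, a methylene end with the formal negative charge. The other partner, `FC(F)[C:9]#[CH:4]`, is a terminal alkyne. C4 carries the hydrogen and C9 carries the difluoromethyl group, so the two ends of the triple bond are distinct. The drawing joins C7 of the ylide to C4 of the alkyne, and C6 of the ylide to C9.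

The product `FC(F)C1=CC=NC1` has a five-membered ring. Reading round it in `FC(F)[C:9]1=[CH:4][CH:7]=[N:1][CH2:6]1` from C9, one meets C4, C7, N1 and C6, and C6 closes back onto C9. In this ring C4-C9 is drawn as a double bond, where the alkyne has a triple bond, and the link between C7 and N1 is also drawn as a double bond, where the ylide has a triple bond. C9 keeps the difluoromethyl group, C4 and C7 keep their hydrogens, and C6 is a methylene group in the ring.

What the drawing leaves open is the path between these structures. Energies are given in electronic energy at B3LYP-D3(BJ)/def2-SVP in the gas phase, unless something else is named, and a barrier is counted from the complex of the two partners. By bond order is meant the Wiberg bond order in the IAO basis, by charge the IAO charge. The path has a single stage.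

Where along the path does the transition state lie? The transition state comes at 26% of the stretch of the path in which the bonds change. How far have the bond changes come at that point? Judged by how far the bond changes have come at the transition state, 18% on average (under 40% early, over 60% late), the transition state is early; the per cent of the stretch says where it lies on the way, which is another measure.

The atoms to look at are C7 with C4 and C6 with C9. At 26% of the stretch of the path in which the bonds change the electronic energy at B3LYP-D3(BJ)/def2-SVP in the gas phase is 7.2 kcal/mol above the complex of the two partners, with C7-C4 at 2.44 Å (bond order 0.22), C6-C9 at 2.53 Å (0.17). How high is the barrier? The calculation gives a 7.2 kcal/mol barrier in electronic energy above the complex of the two partners at B3LYP-D3(BJ)/def2-SVP in the gas phase. Beside it stands an 8.2 kcal/mol barrier in electronic energy above the complex of the two partners at ωB97M-V/def2-TZVP//B3LYP-D3(BJ)/def2-SVP in the gas phase.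

Then the same two pairs of atoms, C7 with C4 and C6 with C9, are the ones to read again. At 73% of the stretch of the path in which the bonds change the electronic energy at B3LYP-D3(BJ)/def2-SVP in the gas phase is 35.6 kcal/mol below the complex of the two partners, with C7-C4 at 1.84 Å (bond order 0.85), C6-C9 at 1.98 Å (0.77). At 73% of that stretch the path is not yet at its end: the energy there lies 56.5 kcal/mol above the minimum at the product end of the path. For the step the calculation finds a reaction energy of -92.1 kcal/mol in electronic energy between the minima at the two ends of the path at B3LYP-D3(BJ)/def2-SVP in the gas phase.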